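`O=[C:5](O)[NH2:2].CO[C:8](C)=[CH2:6]`

The reacting atoms C5, N2, C6 and C8 make up a ring of four at the saddle point of the reaction `O=[C:5](O)[NH2:2].CO[C:8](C)=[CH2:6]>>CO[C:8](C)([C:5](=O)O)[CH2:6][NH2:2]`. The steps classed with this one are steps that start from two molecules, taken from a public data set and computed anew; they share one pattern of bonds with it: a carbon-carbon bond forms, a carbon-nitrogen bond forms, a carbon-nitrogen bond breaks and a carbon-carbon double bond becomes a single bond. The class takes in which changing bonds share an atom and leaves out all else in a structure; in size the members go up to 10 non-hydrogen atoms. Carbamic acid, `[NH2:2][C:5](=O)O`, has a single carbon, C5, which carries a carbonyl oxygen, a hydroxyl group and the amino nitrogen N2. N2 bears two hydrogens. The other molecule, `[CH2:6]=[C:8](C)OC`, is an enol ether, and its double bond joins C8 to the methylene end C6. C8 carries a methoxy group and a methyl group, and C6 carries two hydrogens. Both molecules are drawn neutral. C5-N2 breaks, C8-C5 forms, C6-N2 forms and C8-C6 drops to a single bond. Each carbon of the double bond receives one end of the broken bond: C8 gains the carbon C5, and C6 gains the nitrogen N2. The product, `CO[C:8](C)([CH2:6][NH2:2])[C:5](=O)O`, is a carboxylic acid that also holds a primary amine. Its new bonds link C5, C8, C6 and N2 into an open chain, with the acid carbon C5 at one end and the nitrogen N2 at the other. C8 now has four non-hydrogen neighbours and no hydrogen. Both barriers count from the separated molecules, at B3LYP-D3(BJ)/def2-SVP, with geometries and harmonic frequencies of that level, as ideal gases at 298.15 K and 1 atm each; in this class two molecules meet at the saddle point. To the electronic barrier are added the changes in zero-point energy and thermal enthalpy and the entropy term, which is minus the temperature times the change in entropy. In electronic energy the barrier is 66.6 kcal/mol, in free energy 79.9 kcal/mol: this step's correction comes to +13.3 kcal/mol. Two molecules become one unit at the saddle point, so free motion turns into vibration: the entropy term alone comes to +13.8 kcal/mol. 210 steps counted for the class: a median correction of +14.1 kcal/mol, four in five between +12.6 kcal/mol and +15.5 kcal/mol; this step's correction lies inside that range. An estimate for a further step of the class: its electronic barrier and 14.1 kcal/mol on top, give or take 1.5 kcal/mol; at least four counted steps in five bear that out. The rule's answer for this step is 80.7 kcal/mol, the calculated barrier 79.9 kcal/mol; they part by 0.8 kcal/mol: inside the margin.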